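How high is the barrier of the step `C[c:8]1o[c:4](C)[cH:2][cH:7]1.CCC[CH:1]=[O:5]>>CCC[C@H:1]1[C@@:8]2(C)O[C@:4](C)([CH:2]=[CH:7]2)[O:5]1`, and on which choices does that number depend?

In `C[c:8]1o[c:4](C)[cH:2][cH:7]1`, C8 and C4 each carry a methyl group and stand next to the ring oxygen, while C7 and C2 carry one hydrogen each. In `CCC[CH:1]=[O:5]`, C1 carries the propyl group and one hydrogen and is double-bonded to O5. The bonds C8-C1 and C4-O5 form. C7-C2 rises to a double bond, while C8-C7, C2-C4 and C1-O5 each drop to a single bond. In the drawn product the old ring oxygen bridges C8 and C4, and C1 and O5 make up a second bridge between the same two carbons. The transition state treated here is exo, and its reacting atoms form a ring of six atoms. The step drawn here, read from left to right, is a hetero-Diels-Alder reaction of a diene with a heterodienophile.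

The forecaster reasoned that the ring would give up aromatic stabilization on the way to the saddle point. The forecaster thought that the carbonyl pi bond would be strong and polarized, and that no acid would be there to activate it. The forecaster argued that the new sigma bonds would replace that pi bond and the ring's stabilization. The forecaster concluded that the step should end below the separated molecules, with the lost stabilization limiting the gain.

Now the barrier itself. The level is ωB97M-V/def2-TZVP//B3LYP-D3(BJ)/def2-SVP in the gas phase, the energies are given in electronic energy and a barrier is counted from the separated molecules, unless something else is named. The calculation gives a barrier of 23.5 kcal/mol at ωB97M-V/def2-TZVP//B3LYP-D3(BJ)/def2-SVP in the gas phase, in electronic energy, above the separated molecules. The blind forecast of 33.0 kcal/mol for the barrier in electronic energy above the separated molecules at ωB97M-V/def2-TZVP//B3LYP-D3(BJ)/def2-SVP in the gas phase turned out 9.5 kcal/mol too high.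

A second count of the same saddle point comes next. The climb on this count comes out as a barrier of 28.0 kcal/mol at ωB97M-V/def2-TZVP//B3LYP-D3(BJ)/def2-SVP in the gas phase, in electronic energy, above the complex of the two partners. Counted from the complex of the two partners the barrier in electronic energy at B3LYP-D3(BJ)/def2-SVP in the gas phase is 6.0 kcal/mol higher than counted from the separated molecules. The depth of the complex is no sharp number here: in a double-zeta basis close partners borrow each other's basis functions, and that lowers both the complex and the transition state by a few kcal/mol against the separated molecules.

The next choice is the level, with the structures kept as they are. One set of structures, the saddle point and the minima on both sides as optimised at B3LYP-D3(BJ)/def2-SVP, gives a barrier in electronic energy above the separated molecules in the gas phase of 22.6 kcal/mol at B3LYP-D3(BJ)/def2-SVP, 29.5 kcal/mol at B3LYP/6-31G(d), 25.2 kcal/mol at M06-2X/def2-TZVP, 21.7 kcal/mol at PBE0-D3(BJ)/def2-TZVP and 23.5 kcal/mol at ωB97M-V/def2-TZVP. Taking the levels in turn, set against B3LYP-D3(BJ)/def2-SVP, B3LYP/6-31G(d)//B3LYP-D3(BJ)/def2-SVP raises the barrier, counted from the separated molecules, by 6.9 kcal/mol; both barriers are in electronic energy in the gas phase. In the same way, set against B3LYP-D3(BJ)/def2-SVP, M06-2X/def2-TZVP//B3LYP-D3(BJ)/def2-SVP raises the barrier, counted from the separated molecules, by 2.6 kcal/mol; both barriers are in electronic energy in the gas phase. Last among them, set against B3LYP-D3(BJ)/def2-SVP, PBE0-D3(BJ)/def2-TZVP//B3LYP-D3(BJ)/def2-SVP moves the barrier, counted from the separated molecules, by 0.9 kcal/mol: the two values count as about the same; both barriers are in electronic energy in the gas phase.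

The final variation is the medium. Going from the gas phase to a conductor-like polarizable continuum model of toluene at B3LYP-D3(BJ)/def2-SVP, in electronic energy, moves the barrier, counted from the separated molecules, by 0.3 kcal/mol: the two values count as about the same, and going from the gas phase to the SMD (solvation model based on density) continuum model of toluene at B3LYP-D3(BJ)/def2-SVP, in electronic energy, raises the barrier, counted from the separated molecules, by 1.3 kcal/mol. Likewise, going from the gas phase to a conductor-like polarizable continuum model of acetonitrile at B3LYP-D3(BJ)/def2-SVP, in electronic energy, moves the barrier, counted from the separated molecules, by 0.6 kcal/mol: the two values count as about the same, and going from the gas phase to the SMD (solvation model based on density) continuum model of acetonitrile at B3LYP-D3(BJ)/def2-SVP, in electronic energy, raises the barrier, counted from the separated molecules, by 1.2 kcal/mol.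

What remains is where the step leads. The step ends with a reaction energy of -0.8 kcal/mol at ωB97M-V/def2-TZVP//B3LYP-D3(BJ)/def2-SVP in the gas phase, in electronic energy, between the separate, relaxed molecules of the two sides. The blind forecast of -6.0 kcal/mol for the reaction energy in electronic energy between the separate, relaxed molecules of the two sides at ωB97M-V/def2-TZVP//B3LYP-D3(BJ)/def2-SVP in the gas phase turned out 5.2 kcal/mol too low. The path has a reaction energy of 3.7 kcal/mol at ωB97M-V/def2-TZVP//B3LYP-D3(BJ)/def2-SVP in the gas phase, in electronic energy, between the minima at the two ends of the path. It also shows a reaction energy of 10.6 kcal/mol at B3LYP-D3(BJ)/def2-SVP in the gas phase, in electronic energy, between the minima at the two ends of the path.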